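Here is the problem I give myself. The step is `C=[C:4]([C-:7]=[NH2+:3])[C:9](=C)C>>C=[C:4]=[C:7]([C:9](=C)C)[NH2:3]`. What barrier does the calculation give for it, and what reaction energy? On the convention: energies are given in electronic energy at B3LYP-D3/TZVP in the gas phase, unless something else is named, and a barrier is counted from the reactant as the data set optimised it on its own.
The energies are the RGD1 data set's own, at B3LYP-D3/TZVP; the set assigned the saddle point to this reaction with a trained classifier and reports no path followed from it at a DFT level; bond orders and charges are ours, at B3LYP-D3(BJ)/def2-SVP on the data set's geometries.
The data set lists this step in the opposite direction: the side told here as the reactant is the one that it lists as the product, and the barrier told here is counted from the data set's own energies of the saddle point and of that side.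

I begin with the reactant, `C=[C:4]([C-:7]=[NH2+:3])[C:9](=C)C`. C4 is a carbon of a terminal double bond. It carries two substituents. One is C7, drawn with a negative formal charge and a double bond to N3, which is drawn positive and holds two hydrogens. The other is C9, the inner carbon of an isopropenyl group.

Now the product, `C=[C:4]=[C:7]([C:9](=C)C)[NH2:3]`. C4 has become the middle carbon of an allene. C7 is the allene's substituted end. C7 holds the amino nitrogen N3 by a single bond, and it holds C9. The formal charges are gone.

I set the two pictures side by side. C9-C4 breaks. C7-C9 forms. The isopropenyl group is on C4 in the reactant and on the neighbouring C7 in the product, so this is a shift of a carbon group between adjacent atoms. As drawn, C7-C4 rises to a double bond. As drawn, C7-N3 drops to a single bond. That makes four bonds that change, and I commit to that list.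

What kind of transition state does this need? C9 has to be held by C4 and C7 at once, and C4 and C7 are bonded to each other. So the reacting atoms close a ring of three atoms: C4, C7, C9.

How does C9 sit between its two partners at the saddle point? The calculation shows C9-C4 at 1.78 Å and C7-C9 at 1.76 Å at the transition state.

How strong are these two contacts? I need a definition before I quote anything: the charges are IAO charges and the bond orders are of Wiberg's kind, in the IAO basis, at B3LYP-D3(BJ)/def2-SVP on the data set's geometries. The calculation gives C9-C4 with a bond order of 0.54 at the transition state and C7-C9 with a bond order of 0.57. On the share of each change: C9-C4 stands at 45% of its change in bond order, and C7-C9 stands at 56% of its change in bond order. Where does that place the saddle point between the two sides? Here on average the two forming and breaking bonds stand at 50% of their change in bond order, and the saddle point is central.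

What about the two bonds that only change order? The calculation gives C7-C4 with a bond order of 1.48 at the transition state and C7-N3 with a bond order of 1.26.

The reactant is drawn with separated formal charges. How much charge do the three ring atoms carry at the saddle point? The calculation gives a charge of -0.07 e on C7 at the transition state, a charge of 0.07 e on C9 and a charge of 0.05 e on C4.

Now the energies. How high is the climb to this three-membered arrangement? The calculation gives a 41.6 kcal/mol barrier in electronic energy at B3LYP-D3/TZVP in the gas phase (above the reactant as the data set optimised it on its own).

Where does the neutral allenyl amine stand against the reactant with its drawn charges? The calculation gives a reaction energy of -16.1 kcal/mol in electronic energy at B3LYP-D3/TZVP in the gas phase (between the molecules of the two sides, each as the data set optimised it on its own).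

And the way back, with the isopropenyl group returned from C7 to C4? For that the calculation gives a reverse barrier of 57.7 kcal/mol in electronic energy at B3LYP-D3/TZVP in the gas phase (above the product as the data set optimised it on its own).

The answer: a barrier of 41.6 kcal/mol in electronic energy at B3LYP-D3/TZVP in the gas phase (above the reactant as the data set optimised it on its own); a reaction energy of -16.1 kcal/mol in electronic energy at B3LYP-D3/TZVP in the gas phase (between the molecules of the two sides, each as the data set optimised it on its own).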